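I start with what the forecaster could see. It had the two drawn molecules, the product, the bonds that change, the method and the medium. It had no energy, no length and no bond order from the calculation. I hold myself to the same view for a while.

The whole step is `C[Si](C)(C)[N:7]=[N+:8]=[N-:9].CC(=O)N[CH:3]=[CH2:4]>>CC(=O)N[C@H:3]1[N:9]=[N:8][N:7]([Si](C)(C)C)[CH2:4]1`. To fix names, partner A is `C[Si](C)(C)[N:7]=[N+:8]=[N-:9]`, which bears N7, N8 and N9, and partner B is `[CH2:4]=[CH:3]NC(C)=O`, which bears C3 and C4. In partner A a trimethylsilyl group sits on N7, and N7, N8 and N9 stand in a row. In partner B the acetamido nitrogen is bonded to C3, and C4 is the methylene end of the double bond. The product `CC(=O)N[C@@H:3]1[CH2:4][N:7]([Si](C)(C)C)[N:8]=[N:9]1` holds a ring of five atoms. N7-C4 forms. N9-C3 forms. No bond is drawn as breaking. That is all the drawing tells me.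

Now the forecaster's line of thought. The forecaster pictured the nitrogen chain closing onto both carbons within a single transition state. It reasoned that the acetamido group would push electron density toward C4. The forecaster thought that the contact at C4 should therefore be the tighter one, and that N9-C3 should stay longer. It expected both distances to be ordinary partial-bond distances for an addition of this sort. On the barrier, the forecaster argued that the azide would have to bend and the alkene would have to pyramidalise. It expected only some help from the donating amide. It thought that the silyl group near C4 would add cost, and that the pairing of C3 with N9 would add cost as well. From the degree of bond formation it pictured, the forecaster judged that the saddle point should sit midway between the two sides.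

I commit to that and move on to the computed geometry. The reacting atoms form a ring of five atoms at the transition state. The optimised saddle point has an N7-C4 distance of 2.03 Å at the transition state. On this bond, the forecast of 2.12 Å for N7-C4 was 0.09 Å too long, which counts as a hit. The other new contact comes next, and there I find an N9-C3 distance of 2.15 Å. The forecast of 2.30 Å for N9-C3 was 0.15 Å too long, which counts as a hit. At the far end, for reference, the ring shows an N7-C4 distance of 1.46 Å at the product end of the path and an N9-C3 distance of 1.50 Å.

Now I need an energy, and a convention comes with it: the level is ωB97M-V/def2-TZVP//B3LYP-D3(BJ)/def2-SVP in the gas phase and the energies are given in electronic energy, unless something else is named; a barrier is counted from the separated molecules. I ask what it costs to bring each partner into shape. In the calculation, the 27.1 kcal/mol of electronic energy to distort partner A, the 12.2 kcal/mol of electronic energy to distort partner B and the electronic interaction energy of -22.0 kcal/mol between them add up to the barrier of 17.3 kcal/mol in electronic energy above the separated molecules at B3LYP-D3(BJ)/def2-SVP in the gas phase. That is the value on the geometry's own method. The refined single point gives a 23.8 kcal/mol barrier in electronic energy above the separated molecules at ωB97M-V/def2-TZVP//B3LYP-D3(BJ)/def2-SVP in the gas phase. For the height of the climb, the blind forecast of 24.0 kcal/mol for the barrier in electronic energy above the separated molecules at ωB97M-V/def2-TZVP//B3LYP-D3(BJ)/def2-SVP in the gas phase was 0.2 kcal/mol too high, which counts as a hit. Beyond the saddle point the calculation finds a -22.4 kcal/mol reaction energy in electronic energy between the separate, relaxed molecules of the two sides at ωB97M-V/def2-TZVP//B3LYP-D3(BJ)/def2-SVP in the gas phase.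

One question is left: where on the path does the saddle point stand? I need bond orders for that, and a word on what they mean: the charges are IAO charges and the bond orders are of Wiberg's kind, in the IAO basis, at B3LYP-D3(BJ)/def2-SVP. For the contact at the methylene carbon, N7-C4 has covered 43% of the way to its product bond order at the transition state. For the contact at the substituted carbon, N9-C3 has covered 38% of the way to its product bond order. Across the pair, the two forming bonds have made 41% of their change in bond order on average. The bonds already present have moved too, with a bond order of 1.46 for C4-C3 and a bond order of 1.45 for N7-N8. The analysis also yields a synchronicity of 0.94 at the transition state. Regarding the place of the saddle point along the path, the blind forecast that the transition state would be central holds: the saddle point is central.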